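Look at the drawn reaction with me: `[n:6]1[n:11][c:10]([n:8][n:2][c:5]1-c1ccc(C(=O)N[C@@H]2CC=C(C(NO)=O)C2)cc1)C.O(C)[CH:1]=[CH2:9]>>N(O)C(C1=CC[C@H](C1)NC(=O)c1ccc([C@:5]23[N:2]=[N:8][C@@:10](C)([C@@H:1]([CH2:9]3)OC)[N:11]=[N:6]2)cc1)=O`. On the left stand the substrate and the methyl vinyl ether. The substrate carries a six-membered ring made of two carbons and four nitrogens. What hangs on that ring? One ring carbon, C5, bears a benzene ring, and an amide on that benzene ring links it to a cyclopentene with a hydroxamic acid group. The other ring carbon, C10, bears a methyl group. In the ether, C1 carries the methoxy group and C9 is the terminal carbon of the double bond.

What has changed on the right? Two bonds form, C5-C9 and C10-C1. So the terminal carbon joins the aryl-bearing ring carbon, and the methoxy-bearing carbon joins the methyl-bearing one. In the product C5 and C10 each have four single bonds, C9-C1 has dropped from a double to a single bond, and N8-N2 and N6-N11 are drawn as double bonds.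

Read left to right, the step is a cycloaddition of an alkene to a tetrazine, as far as the bicycle that still holds nitrogen.

Now take away every number and ask what the drawing offers. The forecaster saw the structures, the bonds that change, the method and the questions, and no number. The forecaster reasoned that the methoxy group would push electron density onto C9. It judged that C9 should be the nucleophilic end of the alkene. It expected positive charge to build on C1, where the oxygen should stabilise it. The forecaster concluded that C5-C9 should be well advanced at the saddle point. It expected C10-C1 to be clearly longer there.

And the height of the barrier? The forecaster argued that the low-lying acceptor orbital of the ring should suit the raised donor orbital of the ether. It thought that the methyl group and the conjugating aryl group should slightly reduce the electrophilicity of the ring. From these arguments the forecaster inferred a figure for the barrier and a length for each new bond.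

Now open the calculation. Both energies and geometries were computed with OrbMol v2, which is a neural network potential. The potential stands in for ωB97M-V with def2-TZVPD. A small network trained on similar steps at the potential's target DFT level corrected both geometries and energies. The measure is gas-phase electronic energy, from the separate molecules.

Where do the two new bonds stand at the transition state? The computed structure has a C5-C9 distance of 2.00 Å in the transition structure. The guess of 2.05 Å for C5-C9 proved 0.05 Å too long. The other new bond appears as a C10-C1 distance of 2.19 Å at the transition state. The guess of 2.50 Å for C10-C1 proved 0.31 Å too long. Set side by side, C10-C1 at the transition state, 2.19 Å, is longer than C5-C9, 2.00 Å. For scale, the product has C5-C9 at 1.55 Å at the path's end and a C10-C1 distance of 1.56 Å at the path's end.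

How far have the bonds changed at the transition state? Bond orders (Wiberg) and charges are from GFN2-xTB. For the two new bonds you find C5-C9 with a bond order of 0.41 in the transition state and C10-C1 with a bond order of 0.26. The alkene bond appears as C9-C1 with a bond order of 1.43. Around C5 you find N2-C5 with a bond order of 1.17 and C5-N6 with a bond order of 1.19. Around C10 the computation finds C10-N8 with a bond order of 1.24 and C10-N11 with a bond order of 1.24. The two nitrogen pairs give N8-N2 with a bond order of 1.56 and N6-N11 with a bond order of 1.54.

What about charge between the two molecules? The substrate has taken up electron density at the transition state, and the methyl vinyl ether has given up electron density at the transition state.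

Last comes the energy. For the drawn step as a whole, the computation gives a -16.8 kcal/mol reaction energy between the isolated, relaxed molecules of both sides. And how high is the climb? Between the two sides stands a barrier that comes to 15.3 kcal/mol. The blind guess of 12.0 kcal/mol for the barrier lay 3.3 kcal/mol too low. A single initial conformer stands behind the barrier.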